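`FC(F)(F)[C:2]#[N+:5][O-:8].c1coc([C:1]#[N:3])n1>>FC(F)(F)[c:2]1[n:5][o:8][c:1](-c2ncco2)[n:3]1`

`C=C[C:2]#[N+:5][O-:8].c1coc([C:1]#[N:3])n1>>C=C[c:2]1[n:5][o:8][c:1](-c2ncco2)[n:3]1`

Read from left to right, both reactions drawn here are of one class: each is a 1,3-dipolar cycloaddition of a nitrile oxide to a cyano group.

One group is all that changes between the two drawings: the trifluoromethyl member has a trifluoromethyl group on C2 of the nitrile oxide, and the vinyl member has a vinyl group on that carbon. In each nitrile oxide, C2 is triple-bonded to N5 and N5 is bonded to O8, with the formal plus charge on N5 and the formal minus charge on O8. The partner in both members is an oxazole, a five-membered ring holding one oxygen and one nitrogen, with a cyano group on the ring carbon between those two atoms. The cyano carbon is C1 and the cyano nitrogen is N3. Two bonds form in each reaction: C2-N3 and O8-C1. No bond is drawn as breaking; C2-N5 and N3-C1 stay on as bonds of the new ring. The changed group sits directly on a reacting atom, as C2 gains a bond. Each product is an oxadiazole, a five-membered ring running C2, N5, O8, C1, N3, and C1 carries the oxazole ring.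

Both kinds of energy rest on the geometries computed at B3LYP-D3(BJ)/def2-SVP, and the harmonic frequencies are computed there too; which barrier is the lower is said only for gaps over 1.0 kcal/mol; the two barriers have the same kind of zero: the separated molecules; the numbers compared are barriers at B3LYP-D3(BJ)/def2-SVP in the gas phase; zero-point-corrected means that the zero-point energy of the harmonic vibrations is added to the electronic energy.

In electronic energy the calculation gives 11.0 kcal/mol for the trifluoromethyl member and 9.1 kcal/mol for the vinyl member; between the two lies a gap of 1.9 kcal/mol, the vinyl member being the lower.

In the zero-point-corrected energy the barrier is 11.2 kcal/mol for the trifluoromethyl member and 9.8 kcal/mol for the vinyl member; the vinyl member's is the lower by 1.4 kcal/mol.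

The trifluoromethyl member's barrier moves by +0.2 kcal/mol from electronic energy to the zero-point-corrected energy, the vinyl member's by +0.7 kcal/mol; taken as the vinyl member's barrier less the trifluoromethyl member's, the gap is -1.9 kcal/mol in electronic energy and -1.4 kcal/mol in the zero-point-corrected energy, a move of 0.5 kcal/mol.

With 60 pairs of 45 reactions of this class counted, the same change of the kind of energy moves a barrier by 0.8 kcal/mol in the median and a pair's gap by 0.3 kcal/mol, sizes without sign; eight of ten gaps move by 0.6 kcal/mol or less; the order that is called in electronic energy, in 44 pairs, stands in the zero-point-corrected energy in 44, is turned round in none and is too close to call in none; the count takes in this pair too.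

Turning to a further pair of the class, take the gap in electronic energy as the estimate of the gap in the zero-point-corrected energy, usually to within 0.6 kcal/mol; a single barrier is another matter: its median move, 0.8 kcal/mol, is at least twice the gap's, 0.3 kcal/mol; these numbers are on the change of the kind of energy alone, not on how true the harmonic treatment is.

For this pair the gap's move is 0.5 kcal/mol: within the 0.6 kcal/mol that covers eight cases of ten; the order of the two holds, with the vinyl member the lower in electronic energy as in the zero-point-corrected energy.

How often such an estimate holds was counted on some computed cases of the class; for further cases it may hold less often.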